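Read from the drawn structures, the dipole `C=CC[N+:2](=[CH2:9])[O-:5]` carries an allyl group on N2, an unsubstituted methylene end at C9 and a formally negative oxygen O5 beside the formally positive nitrogen. Its partner `[CH2:8]=[CH:6]OC(=O)OC` bears a methyl carbonate group, bound through oxygen, on C6, while C8 is a plain methylene end. In the product `C=CC[N:2]1[CH2:9][CH2:8][C@H:6](OC(=O)OC)[O:5]1` the bonds C9-C8 and O5-C6 are new bonds. They close a saturated ring in which C6 holds two oxygen atoms. The reacting atoms form a ring of five atoms at the transition state, which is exo.

The forecaster reasoned that a dipole with no substituent on its carbon end should be compact and reactive. It thought that the carbonate-bearing alkene would be a workable partner, so a genuine but moderate cycloaddition barrier was expected. For the reaction energy, the forecaster argued that trading two pi bonds for two sigma bonds in an unstressed ring should release much energy. It reasoned that the two oxygens on C6 would add to this, while the lost conjugation between carbonate and alkene would take a little away.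

On conventions, energies are given in electronic energy at ωB97M-V/def2-TZVP//B3LYP-D3(BJ)/def2-SVP in the gas phase, unless something else is named, and a barrier is counted from the separated molecules. For this saddle point the calculation gives a barrier in electronic energy above the separated molecules at ωB97M-V/def2-TZVP//B3LYP-D3(BJ)/def2-SVP in the gas phase that comes to 11.9 kcal/mol. Regarding that height, the blind forecast of 13.5 kcal/mol for the barrier in electronic energy above the separated molecules at ωB97M-V/def2-TZVP//B3LYP-D3(BJ)/def2-SVP in the gas phase came out 1.6 kcal/mol too high, which counts as a hit. The other side of the step shows a reaction energy of -42.5 kcal/mol in electronic energy between the separate, relaxed molecules of the two sides at ωB97M-V/def2-TZVP//B3LYP-D3(BJ)/def2-SVP in the gas phase. The blind forecast of -32.0 kcal/mol for the reaction energy in electronic energy between the separate, relaxed molecules of the two sides at ωB97M-V/def2-TZVP//B3LYP-D3(BJ)/def2-SVP in the gas phase came out 10.5 kcal/mol too high.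

The same saddle point can be quoted in other kinds of energy. Zero-point energy is the vibrational energy that a molecule retains even in its lowest vibrational state. With it included one obtains a barrier in electronic energy with zero-point energy above the separated molecules at ωB97M-V/def2-TZVP//B3LYP-D3(BJ)/def2-SVP in the gas phase that comes to 13.7 kcal/mol. Next comes a barrier in enthalpy above the separated molecules at ωB97M-V/def2-TZVP//B3LYP-D3(BJ)/def2-SVP in the gas phase that comes to 13.0 kcal/mol. The harmonic treatment yields a barrier in free energy (harmonic, 1 atm) above the separated molecules at ωB97M-V/def2-TZVP//B3LYP-D3(BJ)/def2-SVP in the gas phase that comes to 26.9 kcal/mol. Treating the low modes differently leads to a barrier in free energy (low modes after Grimme, 1 atm) above the separated molecules at ωB97M-V/def2-TZVP//B3LYP-D3(BJ)/def2-SVP in the gas phase that comes to 27.7 kcal/mol. A change of standard state leaves a barrier in free energy (low modes after Grimme, 1 M) above the separated molecules at ωB97M-V/def2-TZVP//B3LYP-D3(BJ)/def2-SVP in the gas phase that comes to 25.8 kcal/mol.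

Turning to the level of theory, the barrier in electronic energy above the separated molecules in the gas phase, always with the saddle point and the minima on both sides as optimised at B3LYP-D3(BJ)/def2-SVP, comes to 5.6 kcal/mol at B3LYP-D3(BJ)/def2-SVP, 5.5 kcal/mol at B3LYP-D3(BJ)/6-31G(d), 11.6 kcal/mol at B3LYP-D3(BJ)/def2-TZVP, 13.7 kcal/mol at ωB97X-D/def2-TZVP and 11.9 kcal/mol at ωB97M-V/def2-TZVP. Within the one functional, going from B3LYP-D3(BJ)/def2-SVP to B3LYP-D3(BJ)/def2-TZVP//B3LYP-D3(BJ)/def2-SVP, in electronic energy in the gas phase, raises the barrier, counted from the separated molecules, by 6.1 kcal/mol. Continuum media come last: going from the gas phase to the SMD (solvation model based on density) continuum model of toluene at B3LYP-D3(BJ)/def2-SVP, in electronic energy, raises the barrier, counted from the separated molecules, by 1.2 kcal/mol, and going from the gas phase to the SMD (solvation model based on density) continuum model of acetonitrile at B3LYP-D3(BJ)/def2-SVP, in electronic energy, raises the barrier, counted from the separated molecules, by 2.0 kcal/mol.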